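What sits on the reacting atoms, as drawn? The diazo compound is `Clc1ccc([CH:8]=[N+:2]=[N-:5])cc1`: its carbon C8 bears one hydrogen and a chlorophenyl ring and is bonded to N2, with N5 at the end of the chain. The alkyne is `COC(=O)OC[C:7]#[CH:1]`: C1 bears one hydrogen, and C7 bears a methylene group whose oxygen leads on to a methyl carbonate.

Which ends can meet? C8 and N5 must each find a carbon of the triple bond, and there are two ways of pairing them. On the path named substituted carbon at nitrogen, C8-C1 and N5-C7 form: `Clc1ccc([CH:8]=[N+:2]=[N-:5])cc1.COC(=O)OC[C:7]#[CH:1]>>COC(=O)OC[C:7]1=[CH:1][C@@H:8](c2ccc(Cl)cc2)[N:2]=[N:5]1`. On the path named substituted carbon at carbon, C8-C7 and N5-C1 form: `Clc1ccc([CH:8]=[N+:2]=[N-:5])cc1.COC(=O)OC[C:7]#[CH:1]>>COC(=O)OC[C:7]1=[CH:1][N:5]=[N:2][C@@H:8]1c1ccc(Cl)cc1`. Each drawn product has a ring of five atoms, two of them nitrogen, and in each C8-N2 drops to a single bond and C1-C7 drops from a triple to a double bond. In one product C8 stands next to C1, and in the other C8 stands next to C7, the ring carbon that bears the carbonate arm.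

What would one forecast from these drawings alone? The forecaster reasoned that the highest filled orbital of the diazo compound would sit mostly on C8. The forecaster reasoned that the oxygen-bearing group on C7 would polarize the triple bond and give C1 the larger coefficient in the empty orbital of the alkyne. The forecaster thought that this orbital matching would pair C8 with C1 and leave N5 to close onto C7. The forecaster argued that a bond from C8 to C1 would keep the aryl ring away from the carbonate arm. The forecaster expected that the substituted carbon at nitrogen path would have the lower barrier.

Now the barriers. The level is ωB97M-V/def2-TZVP//B3LYP-D3(BJ)/def2-SVP in the gas phase, the energies are given in electronic energy and a barrier is counted from the separated molecules, unless something else is named. The blind forecast that the substituted carbon at nitrogen path would have the lower barrier does not hold: the barrier in electronic energy above the separated molecules at ωB97M-V/def2-TZVP//B3LYP-D3(BJ)/def2-SVP in the gas phase on the substituted carbon at carbon path, 13.5 kcal/mol, and that on the substituted carbon at nitrogen path, 13.5 kcal/mol, are about the same.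

How wide is the gap between those two numbers? The barrier in electronic energy above the separated molecules at ωB97M-V/def2-TZVP//B3LYP-D3(BJ)/def2-SVP in the gas phase of the substituted carbon at nitrogen path and that of the substituted carbon at carbon path lie 0.0 kcal/mol apart, which counts as about the same. Is that enough to pick out one path? The substituted carbon at carbon path and the substituted carbon at nitrogen path lie too close to name a winner.

A sceptic then asks what can still be told apart at the saddle points, and the terms need fixing for that: bond orders are Wiberg bond orders in the IAO basis and charges are IAO charges, at B3LYP-D3(BJ)/def2-SVP. The transition state is early in both paths, and the two paths are about the same in the mean share of their change in bond order that the two forming bonds have made, the charge on C8 and the charge on N5, all at the transition state.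

Do the paths differ in how evenly the two forming bonds advance? The synchronicity at the transition state of the substituted carbon at nitrogen path, 0.84, is smaller than that at the transition state of the substituted carbon at carbon path, 0.94.

What charge do the two alkyne carbons carry, with C1 meeting N5 in one path and C8 in the other? The calculation has a charge of -0.22 e on C1 at the transition state of the substituted carbon at carbon path beside a charge of -0.07 e on C7. Set against these stand a charge of -0.23 e on C1 at the transition state of the substituted carbon at nitrogen path and a charge of -0.07 e on C7.

What do the two products come to? The reaction energy in electronic energy between the separate, relaxed molecules of the two sides at ωB97M-V/def2-TZVP//B3LYP-D3(BJ)/def2-SVP in the gas phase on the substituted carbon at carbon path, -56.9 kcal/mol, and that on the substituted carbon at nitrogen path, -55.9 kcal/mol, are about the same.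

One check remains: how does the pair look at the level used for the geometries? There, the barrier in electronic energy above the separated molecules at B3LYP-D3(BJ)/def2-SVP in the gas phase on the substituted carbon at nitrogen path, 10.3 kcal/mol, is higher than that on the substituted carbon at carbon path, 8.2 kcal/mol.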